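Which bonds have to be made and broken in the step `Br/[CH:6]=[CH:9]/[CH:8]=[CH2:7].O=C(C(F)(F)F)[CH:5]=[CH2:1]>>O=C(C(F)(F)F)[C@@H:5]1[C@@H:6](Br)[CH:9]=[CH:8][CH2:7][CH2:1]1`, and what sits at the reacting atoms?

The step drawn here, read from left to right, is a Diels-Alder reaction.

The bonds to be made are C7-C1 and C6-C5, each joining an atom of one molecule to an atom of the other, and no pair of bonded atoms comes apart. C6-C9 drops to a single bond, C7-C8 drops to a single bond and C1-C5 drops to a single bond, while C8-C9 rises to a double bond. The diene `[CH2:7]=[CH:8]/[CH:9]=[CH:6]/Br` is an open chain of four carbons, with C6 and C7 at its two ends. C6 carries a bromine, drawn trans to C8 across C6-C9, and C7 is an unsubstituted methylene end. The other molecule, `[CH2:1]=[CH:5]C(=O)C(F)(F)F`, is a ketone with a trifluoromethyl group on one side of the carbonyl and the C1-C5 double bond on the other; C5 is the carbon attached to the carbonyl, and C1 is a methylene end. The product `O=C([C@H:5]1[CH2:1][CH2:7][CH:8]=[CH:9][C@@H:6]1Br)C(F)(F)F` is one molecule, a six-membered carbon ring closed by the two new bonds. In it C6 bears the bromine and C5 bears the trifluoroacetyl group. C5 and C6 are both drawn as stereocentres with a defined configuration.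

In this class two molecules become one; geometries, harmonic frequencies and energies are all computed at B3LYP-D3(BJ)/def2-SVP in the gas phase; the two reaction energies told here are taken between the separate, relaxed molecules of the two sides, as the product side's energy less the reactant side's; each species counts as an ideal gas at 1 atm, 298.15 K. A correction of +19.4 kcal/mol leads from this step's reaction energy of -47.4 kcal/mol in electronic energy to -28.0 kcal/mol in free energy. The entropy term alone comes to +15.4 kcal/mol: the product is one molecule where two moved and turned freely, and that motion is now vibration; zero-point energy and thermal enthalpy make up the other +4.0 kcal/mol of the correction. Across all classes, over 22,021 computed steps in which two molecules become one (none larger than 28 non-hydrogen atoms), the median of the corrections is +18.1 kcal/mol and four in five fall between +16.1 kcal/mol and +19.7 kcal/mol; for a similar step of a class not counted here: add 18.1 kcal/mol to its electronic reaction energy; margin 2.0 kcal/mol. That margin comes from the classes counted, most of them cycloadditions, and does not hold for every class: many steps that join two molecules add only about 15 kcal/mol. Narrowed to this class (4,078 counted steps) the median correction is +18.9 kcal/mol and four in five fall between +17.3 kcal/mol and +19.7 kcal/mol; the step told here stands inside that range. With the class known, add 18.9 kcal/mol to a further step's electronic reaction energy to get the one in free energy, with a margin of 1.6 kcal/mol, as far as that range reaches from the median; what the margin covers is the correction's spread, not the error of a reaction energy. For this step the count of molecules alone leads to -29.3 kcal/mol, the calculation to -28.0 kcal/mol: a gap of 1.3 kcal/mol, inside the count's margin of 2.0 kcal/mol. The class's rule, worked likewise: -47.4 kcal/mol plus 18.9 kcal/mol gives -28.5 kcal/mol, 0.5 kcal/mol from the computed -28.0 kcal/mol, inside the class's margin of 1.6 kcal/mol; on this step the class's rule is the closer of the two.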